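`O=C(C(F)(F)F)/[CH:4]=[S+:2]/[O-:1].CCOC[C:7]#[CH:9]`

Notes to self: one saddle point, several numbers called "the barrier". C4 carries one hydrogen and a carbonyl group, which in turn bears a trifluoromethyl group. C4 is double-bonded to S2, and S2, formally positive, holds O1, formally negative. In the alkyne, C7 bears the ethoxymethyl group and C9 is the terminal carbon with its hydrogen. The step as drawn: `O=C(C(F)(F)F)/[CH:4]=[S+:2]/[O-:1].CCOC[C:7]#[CH:9]>>CCOC[C:7]1=[CH:9][O:1][S:2][C@H:4]1C(=O)C(F)(F)F`.

As drawn, from left to right, this step is a 1,3-dipolar cycloaddition of a sulfine (a thiocarbonyl oxide) to an alkyne. This sulfine has two forms, and this step starts from the one with the larger group on carbon across from the oxygen; its barrier and reaction energy count from that form alone.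

Reading the drawing: C4-C7 forms and O1-C9 forms, and the product has a five-membered ring of C7, C9, O1, S2 and C4. C4-S2 drops to a single bond, and C7-C9 drops from a triple to a double bond. The transition state has the reacting atoms in a ring of five atoms, and the carbonyl group on C4 is s-trans to the reacting C4-S2 double bond. How high is the barrier of this step? And what happens to that number when the kind of energy, the level or the medium is swapped?

For these notes, what follows is electronic energy at ωB97M-V/def2-TZVP on geometries from B3LYP-D3(BJ)/def2-SVP in the gas phase, with each barrier counted from the separated molecules, wherever nothing else is named. The starting number for this step is a 20.4 kcal/mol barrier in electronic energy above the separated molecules at ωB97M-V/def2-TZVP//B3LYP-D3(BJ)/def2-SVP in the gas phase.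

Kinds of energy, one at a time. Zero-point energy gives a 21.7 kcal/mol barrier in electronic energy with zero-point energy above the separated molecules at ωB97M-V/def2-TZVP//B3LYP-D3(BJ)/def2-SVP in the gas phase. Enthalpy comes next, with a 21.0 kcal/mol barrier in enthalpy above the separated molecules at ωB97M-V/def2-TZVP//B3LYP-D3(BJ)/def2-SVP in the gas phase. The free energy of activation is the Gibbs energy of the saddle point minus that of the reactants in their standard state, the quantity that enters a rate in transition state theory. The harmonic treatment gives a 36.0 kcal/mol barrier in free energy (harmonic, 1 atm) above the separated molecules at ωB97M-V/def2-TZVP//B3LYP-D3(BJ)/def2-SVP in the gas phase. Treating the low modes after Grimme gives a 36.4 kcal/mol barrier in free energy (low modes after Grimme, 1 atm) above the separated molecules at ωB97M-V/def2-TZVP//B3LYP-D3(BJ)/def2-SVP in the gas phase. Moving the standard state brings a 34.1 kcal/mol barrier in free energy (harmonic, 1 M) above the separated molecules at ωB97M-V/def2-TZVP//B3LYP-D3(BJ)/def2-SVP in the gas phase. The low-mode treatment at that standard state brings a 34.5 kcal/mol barrier in free energy (low modes after Grimme, 1 M) above the separated molecules at ωB97M-V/def2-TZVP//B3LYP-D3(BJ)/def2-SVP in the gas phase. Seen from the geometry's own level, at B3LYP-D3(BJ)/def2-SVP in the gas phase, free energy (low modes after Grimme, 1 M) in place of electronic energy raises the barrier, counted from the separated molecules, by 14.1 kcal/mol.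

Next question: what does the level alone do? On the geometries optimised at B3LYP-D3(BJ)/def2-SVP, the saddle point's and those of the minima on both sides, the barrier in electronic energy above the separated molecules in the gas phase comes to 8.2 kcal/mol at B3LYP-D3(BJ)/def2-SVP, 7.6 kcal/mol at B3LYP-D3(BJ)/6-31G(d), 17.7 kcal/mol at B3LYP-D3(BJ)/def2-TZVP, 20.2 kcal/mol at M06-2X/def2-TZVP and 20.4 kcal/mol at ωB97M-V/def2-TZVP. Changing the basis set alone, with B3LYP-D3(BJ)/def2-SVP as the reference, B3LYP-D3(BJ)/6-31G(d)//B3LYP-D3(BJ)/def2-SVP moves the barrier, counted from the separated molecules, by no more than 0.6 kcal/mol, in electronic energy in the gas phase: the two values count as about the same. A second change of basis set alone: with B3LYP-D3(BJ)/def2-SVP as the reference, B3LYP-D3(BJ)/def2-TZVP//B3LYP-D3(BJ)/def2-SVP gives a barrier, counted from the separated molecules, that is 9.5 kcal/mol higher, in electronic energy in the gas phase. Changing functional and basis set, with B3LYP-D3(BJ)/def2-SVP as the reference, M06-2X/def2-TZVP//B3LYP-D3(BJ)/def2-SVP gives a barrier, counted from the separated molecules, that is 12.0 kcal/mol higher, in electronic energy in the gas phase.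

What does a continuum medium do to the barrier? At B3LYP-D3(BJ)/def2-SVP, in electronic energy, a conductor-like polarizable continuum model of acetonitrile in place of the gas phase raises the barrier, counted from the separated molecules, by 3.2 kcal/mol, and at B3LYP-D3(BJ)/def2-SVP, in electronic energy, the SMD (solvation model based on density) continuum model of acetonitrile in place of the gas phase raises the barrier, counted from the separated molecules, by 2.6 kcal/mol. Toluene gets the same treatment: at B3LYP-D3(BJ)/def2-SVP, in electronic energy, a conductor-like polarizable continuum model of toluene in place of the gas phase raises the barrier, counted from the separated molecules, by 1.8 kcal/mol, and at B3LYP-D3(BJ)/def2-SVP, in electronic energy, the SMD (solvation model based on density) continuum model of toluene in place of the gas phase raises the barrier, counted from the separated molecules, by 1.6 kcal/mol.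

The step ends with a -49.0 kcal/mol reaction energy in electronic energy between the minima at the two ends of the path at ωB97M-V/def2-TZVP//B3LYP-D3(BJ)/def2-SVP in the gas phase. It also shows a -57.7 kcal/mol reaction energy in electronic energy between the minima at the two ends of the path at B3LYP-D3(BJ)/def2-SVP in the gas phase.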